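Reading this the way I read any ring closure on a scheme, I start with the atom labels, and the bonds to make and break stand in them: `C[C:9](=[O:5])[C:1](C(F)(F)F)=[C:8]=[O:3].C[C:10](C(F)(F)F)=[O:4]>>C[C:9]1=[C:1](C(F)(F)F)[C:8](=[O:3])[O:4][C@:10](C)(C(F)(F)F)[O:5]1`. As drawn, from left to right, this step is a [4+2] cycloaddition of an alpha-oxoketene with a carbonyl compound to a 1,3-dioxin-4-one.

Two bonds form, O5-C10 and C8-O4. Each is a new carbon-oxygen bond, and each runs between the two molecules. Nothing drawn breaks outright; everything else that changes is a change of bond order.

Take the ketene `C[C:9](=[O:5])[C:1](=[C:8]=[O:3])C(F)(F)F`. Its C1 carries a double bond to C8, and C8 carries a double bond to O3, with nothing else on C8. C1 also holds a trifluoromethyl group and an acetyl group. That acetyl group is C9, with its methyl group and its double bond to O5. So this molecule brings the four-atom chain O5, C9, C1, C8 to the ring.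

The other molecule, `C[C:10](=[O:4])C(F)(F)F`, brings two atoms, C10 and O4, joined by a double bond. C10 holds a methyl group and a trifluoromethyl group, so it is a ketone with two different groups on its carbonyl carbon.

Now the changes on the way to `C[C:9]1=[C:1](C(F)(F)F)[C:8](=[O:3])[O:4][C@:10](C)(C(F)(F)F)[O:5]1`. O5 gets its new bond to C10, and O4 gets its new bond to C8. O5-C9 drops to a single bond. C10-O4 drops to a single bond. C1-C8 drops to a single bond. C9-C1 rises to a double bond.

The product is a six-membered ring, running C9, C1, C8, O4, C10, O5 and closing back on C9. O3 stays on C8 as a carbonyl oxygen, drawn with a double bond on both sides of the arrow. C9 keeps its methyl group and C1 keeps its trifluoromethyl group, and these two carbons now form the ring's carbon-carbon double bond.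

C10 ends up holding O4, O5, a methyl group and a trifluoromethyl group, and it is drawn as a stereocentre. So one trifluoromethyl group sits directly on C10, at one new bond, and the other sits on C1, next to C8, at the other new bond.

A bond's progress is the share made of its change in Wiberg bond order from end to end of the path; the energies, electronic, in the gas phase, at B3LYP-D3(BJ)/def2-SVP, count from the complex of the two partners. 7.0 kcal/mol up to the saddle point, -22.4 kcal/mol from end to end of the path. The saddle point in numbers: O5-C10 2.07 Å (bond order 0.22) and C8-O4 2.05 Å (bond order 0.23). There the two forming bonds have come 23% of their way on the mean; in its class, 91 steps computed alike, the median is 24% and eight of ten lie between 21% and 31%: this step lies inside that span. Halved at the median of their reaction energies, -23.1 kcal/mol, these steps show a median of 23% at the saddle points of the more downhill half and of 27% in the other half: in this class the bonds have come less far at the saddle points of the more downhill steps; this step is of the less downhill half. From class to class: of the 116 classes computed alike, the third whose median reaction energies are the most downhill (-107.7 kcal/mol to -31.9 kcal/mol) has its classes' saddle points at a median of 27%, the middle third 40%, the third at the uphill end (-6.0 kcal/mol to +37.8 kcal/mol) 51%; this step's class, at -23.1 kcal/mol, is of the middle third; for related steps textbooks know this direction, the more downhill the earlier the saddle point, as the Hammond postulate. In this step's class the bonds have come within 7 points of the class's median in eight of ten or more of the steps: so much to allow for on a next step of the class; less far the more downhill that next step is.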